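Which groups sit on the reacting atoms? The reaction as drawn is `CCC(=O)[C:8]1=[CH:5][CH:7]=[CH:2][CH2:10][S:9](=O)(=O)[CH2:1]1>>CCC(=O)[C:8](/[CH:5]=[CH:7]\[CH:2]=[CH2:10])=[CH2:1].O=[S:9]=O`. As drawn, from left to right, this step is a cheletropic loss of sulfur dioxide from a 2,7-dihydrothiepine 1,1-dioxide to a hexa-1,3,5-triene whose middle double bond is cis along the chain.

In the seven-membered ring of `CCC(=O)[C:8]1=[CH:5][CH:7]=[CH:2][CH2:10][S:9](=O)(=O)[CH2:1]1`, S9 bears two oxo oxygens and stands between two methylene carbons, C1 and C10. C1 is bonded to C8, and C8 carries the propanoyl group, a ketone carbonyl with an ethyl end. C8 is double-bonded to C5, C5 is singly bonded to C7, and C7 is double-bonded to C2. C5, C7 and C2 each bear one hydrogen, and C2 is bonded to C10.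

Which bonds are lost? Two bonds break, C10-S9 and C1-S9. S9 leaves with its two oxygens as sulfur dioxide, and the seven-membered ring opens to a chain.

What is new in the chain? C10-C2, C7-C5 and C8-C1 each rise to a double bond, while C2-C7 and C5-C8 each drop to a single bond. C1 and C10 are now methylene ends, and C8 bears the propanoyl group beside its new double bond to C1.

Gas phase, electronic energies, barriers from the reactant at its lowest located minimum; the geometries come from B3LYP-D3(BJ)/def2-SVP. This step's barrier reads 19.0 kcal/mol at B3LYP/def2-SVP and 20.5 kcal/mol at B3LYP-D3(BJ)/def2-SVP, a move by +1.5 kcal/mol. The median move among 137 steps of its class computed alike is +1.6 kcal/mol; between +0.9 kcal/mol and +1.8 kcal/mol fall eight of ten moves: this step lies inside that span. The B3LYP-D3(BJ)/def2-SVP barrier of a next step computed alike is estimated from its B3LYP/def2-SVP barrier by adding the class's median, and 0.7 kcal/mol is the allowance: eight of ten or more of the counted steps lay inside. With no median added, this step's two barriers, 19.0 kcal/mol and 20.5 kcal/mol, are 1.5 kcal/mol apart; the sum with the median is 20.6 kcal/mol, 0.1 kcal/mol the distance left: within the allowance. This step is one of the 137 steps counted. On the same geometries the more reliable ωB97M-V/def2-TZVP gives this step a barrier of 37.1 kcal/mol.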